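Two bonds have to break in `c1coc([C@@:9]23[CH:7]=[CH:5][C@@H:11]([CH:2]=[CH:4]2)[CH2:1][CH2:8]3)c1>>c1coc(-[c:9]2[cH:7][cH:5][cH:11][cH:2][cH:4]2)c1.[CH2:1]=[CH2:8]`: C9-C8 and C11-C1. What else has to change? C1-C8 rises to a double bond, and those two carbons leave as ethylene. C9-C7, C9-C4, C5-C11 and C11-C2 gain double-bond character. C7-C5 and C2-C4, drawn as double bonds on the left, lose theirs. The six atoms C9, C7, C5, C11, C2 and C4 end up as a benzene ring, and the furan ring on C9 keeps its bonds as drawn.

The step drawn here, read from left to right, is a retro-Diels-Alder loss of an alkene from a bicyclooctadiene to an arene.

What do you want to know about this step? How high is its saddle point? Does that height stay a single number once you change what you mean by energy? And where does the path end, measured from its start?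

Fix the convention before any number: what follows is electronic energy at ωB97M-V/def2-TZVP on geometries from B3LYP-D3(BJ)/def2-SVP in the gas phase wherever nothing else is named, with each barrier counted from the reactant at its lowest located minimum. On that footing the step has a barrier of 32.6 kcal/mol in electronic energy above the reactant at its lowest located minimum at ωB97M-V/def2-TZVP//B3LYP-D3(BJ)/def2-SVP in the gas phase.

Is that the barrier? It is one barrier, the bare electronic one, and you can now walk through the other kinds of energy in turn. Bring in the zero-point energy and you reach a barrier of 30.1 kcal/mol in electronic energy with zero-point energy above the reactant at its lowest located minimum at ωB97M-V/def2-TZVP//B3LYP-D3(BJ)/def2-SVP in the gas phase. Seen as a correction on its own, going from electronic energy to electronic energy with zero-point energy at B3LYP-D3(BJ)/def2-SVP in the gas phase lowers the barrier, counted from the reactant at its lowest located minimum, by 2.5 kcal/mol. Next comes the enthalpy, with a barrier of 30.4 kcal/mol in enthalpy above the reactant at its lowest located minimum at ωB97M-V/def2-TZVP//B3LYP-D3(BJ)/def2-SVP in the gas phase. Taken as a correction, going from electronic energy to enthalpy at B3LYP-D3(BJ)/def2-SVP in the gas phase lowers the barrier, counted from the reactant at its lowest located minimum, by 2.2 kcal/mol.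

What do you quote when someone asks for the free energy of activation? That is the gap between the transition state and the reactant that enters the exponent of a rate constant.

In the harmonic treatment the step shows a barrier of 29.9 kcal/mol in free energy (harmonic, 1 atm) above the reactant at its lowest located minimum at ωB97M-V/def2-TZVP//B3LYP-D3(BJ)/def2-SVP in the gas phase. As a correction, going from electronic energy to free energy (harmonic, 1 atm) at B3LYP-D3(BJ)/def2-SVP in the gas phase lowers the barrier, counted from the reactant at its lowest located minimum, by 2.7 kcal/mol. Treat the low modes after Grimme and you get a barrier of 29.8 kcal/mol in free energy (low modes after Grimme, 1 atm) above the reactant at its lowest located minimum at ωB97M-V/def2-TZVP//B3LYP-D3(BJ)/def2-SVP in the gas phase.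

Which standard state do you write down? For the harmonic treatment, the other standard state gives a barrier of 29.9 kcal/mol in free energy (harmonic, 1 M) above the reactant at its lowest located minimum at ωB97M-V/def2-TZVP//B3LYP-D3(BJ)/def2-SVP in the gas phase. With the low modes after Grimme, it gives a barrier of 29.8 kcal/mol in free energy (low modes after Grimme, 1 M) above the reactant at its lowest located minimum at ωB97M-V/def2-TZVP//B3LYP-D3(BJ)/def2-SVP in the gas phase.

Where does the step lead?

The path shows a reaction energy of -4.4 kcal/mol in electronic energy between the minima at the two ends of the path at ωB97M-V/def2-TZVP//B3LYP-D3(BJ)/def2-SVP in the gas phase.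

The same path shows a reaction energy of -11.6 kcal/mol in electronic energy between the minima at the two ends of the path at B3LYP-D3(BJ)/def2-SVP in the gas phase.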